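Read from left to right in `CC[C:6](CC)([CH2:5]C(C)=O)[Se@@:2](C)=[O:7]>>CC[C:6](CC)=[CH:5]C(C)=O.C[Se:2][OH:7]`, the bond to be made is H5-O7, and the bonds to be broken are H5-C5 and C6-Se2. As drawn, from left to right, this step is a selenoxide syn elimination. The left side is one molecule, `CC[C:6](CC)([CH2:5]C(C)=O)[Se@@:2](C)=[O:7]`, and the right side holds two, `CC[C:6](=[CH:5]C(C)=O)CC` and `C[Se:2][OH:7]`. In the reactant, the selenium atom Se2 is a stereocentre as drawn; it carries a methyl group and is joined to the oxygen atom O7 by a bond drawn double. C6, the carbon bonded to Se2, is quaternary: besides Se2 and C5 it bears two ethyl groups. C5 is a methylene carbon that bears an acetyl group, and H5 is one of its two hydrogens. On the product side, the former H5 is bonded to O7, and Se2 has lost its link to the carbon skeleton. C5-C6 rises to a double bond, which makes the first product an enone, with the new carbon-carbon double bond standing next to the acetyl carbonyl group. The second product is a selenenic acid that contains Se2, O7 and H5. Its selenium atom has two bonds, one to the methyl group and one to O7, and the selenium-oxygen bond, drawn double on the left, is drawn single on the right. In this class one molecule becomes two; each reaction energy is the difference between the separate, relaxed molecules of the two sides: what the product side has, less what the reactant side has; everything here is at B3LYP-D3(BJ)/def2-SVP in the gas phase, the geometries and harmonic frequencies too; each species counts as an ideal gas at 1 atm, 298.15 K. The electronic reaction energy of this step, -2.1 kcal/mol, becomes -17.6 kcal/mol in free energy: the correction amounts to -15.5 kcal/mol. -14.3 kcal/mol is the entropy term by itself: splitting one molecule into two trades vibration for translation and rotation; the rest of the correction, -1.2 kcal/mol, is zero-point energy and thermal enthalpy. Across all classes, over 8,144 computed steps in which one molecule becomes two (none larger than 24 non-hydrogen atoms), the corrections have their median at -15.1 kcal/mol; -17.1 kcal/mol to -13.3 kcal/mol holds four in five; for a step whose class is not counted, that gives: electronic reaction energy less 15.1 kcal/mol, margin 2.0 kcal/mol. The margin is too narrow for some kinds of splitting, though, which take off about 18 kcal/mol. -15.1 kcal/mol is the median correction of 106 counted steps of this one class; four in five of them lie from -16.4 kcal/mol to -14.1 kcal/mol; the step told here stands inside that range. With the class known, take 15.1 kcal/mol off a further step's electronic reaction energy to get the one in free energy, with a margin of 1.3 kcal/mol (how far that range reaches from its median); the margins told here describe the correction's spread, not the reaction energy's accuracy. On this step, by the count of molecules alone, -2.1 kcal/mol less 15.1 kcal/mol gives -17.2 kcal/mol, 0.4 kcal/mol from the computed -17.6 kcal/mol: inside the count's margin of 2.0 kcal/mol. By the class's rule the estimate is -2.1 kcal/mol less 15.1 kcal/mol, or -17.2 kcal/mol: a gap of 0.4 kcal/mol to the computed -17.6 kcal/mol, inside that rule's margin of 1.3 kcal/mol; of the two rules neither lands nearer.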